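`[CH2:1]=[S+:3][O-:4].CO[CH:5]=[CH2:9]`

Look at the two new bonds you have to make: C1-C5 and O4-C9. Where do these atoms sit? C1 is the methylene carbon of `[CH2:1]=[S+:3][O-:4]` and O4 is its oxygen, while C5 is the carbon of `[CH2:9]=[CH:5]OC` that carries the methoxy group and C9 is the methylene end of that alkene. C1-S3 drops to a single bond. C5-C9 drops to a single bond as well. What do you end up with? You get `CO[C@@H:5]1[CH2:9][O:4][S:3][CH2:1]1`, a ring of five atoms as drawn, running C5, C1, S3, O4, C9, with the methoxy group on C5.

At the saddle point of this step, the reacting atoms form a ring of five atoms, and the shape is exo. The saddle point and the minima on both sides were optimised at B3LYP-D3(BJ)/def2-SVP, and each of the other levels here is a single point on those structures. So two questions are open. How high is the barrier, and how far does that number differ from level to level?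

Unless something else is named, an energy here is an electronic energy at B3LYP-D3(BJ)/def2-SVP in the gas phase, and a barrier is counted from the separated molecules. On that footing, the calculation gives a 15.8 kcal/mol barrier in electronic energy above the separated molecules at B3LYP-D3(BJ)/def2-SVP in the gas phase. Across the whole step you have a -39.9 kcal/mol reaction energy in electronic energy between the separate, relaxed molecules of the two sides at B3LYP-D3(BJ)/def2-SVP in the gas phase.

Now leave the dispersion term out, and you get a 22.5 kcal/mol barrier in electronic energy above the separated molecules at B3LYP/def2-SVP//B3LYP-D3(BJ)/def2-SVP in the gas phase. Beside that barrier stands a -33.6 kcal/mol reaction energy in electronic energy between the separate, relaxed molecules of the two sides at B3LYP/def2-SVP//B3LYP-D3(BJ)/def2-SVP in the gas phase. At B3LYP-D3(BJ)/def2-SVP, in electronic energy, the D3(BJ) dispersion term lowers the barrier, counted from the separated molecules, by 6.7 kcal/mol.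

Next, put the dispersion term back and change the basis set alone. You now have a 15.2 kcal/mol barrier in electronic energy above the separated molecules at B3LYP-D3(BJ)/6-31G(d)//B3LYP-D3(BJ)/def2-SVP in the gas phase. For the two sides of the step, this comes with a -40.2 kcal/mol reaction energy in electronic energy between the separate, relaxed molecules of the two sides at B3LYP-D3(BJ)/6-31G(d)//B3LYP-D3(BJ)/def2-SVP in the gas phase. Set against B3LYP-D3(BJ)/def2-SVP, B3LYP-D3(BJ)/6-31G(d)//B3LYP-D3(BJ)/def2-SVP moves the barrier, counted from the separated molecules, by 0.6 kcal/mol, which counts as about the same, both in electronic energy in the gas phase.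

What happens when functional and basis set both change? One such level yields a 20.2 kcal/mol barrier in electronic energy above the separated molecules at M06-2X/6-311+G(d,p)//B3LYP-D3(BJ)/def2-SVP in the gas phase. Its companion for the two sides is a -43.6 kcal/mol reaction energy in electronic energy between the separate, relaxed molecules of the two sides at M06-2X/6-311+G(d,p)//B3LYP-D3(BJ)/def2-SVP in the gas phase. Set against B3LYP-D3(BJ)/def2-SVP, M06-2X/6-311+G(d,p)//B3LYP-D3(BJ)/def2-SVP raises the barrier, counted from the separated molecules, by 4.5 kcal/mol, both in electronic energy in the gas phase.

One level remains, and there you find a 22.9 kcal/mol barrier in electronic energy above the separated molecules at PBE0-D3(BJ)/def2-TZVP//B3LYP-D3(BJ)/def2-SVP in the gas phase. Next to it you read a -30.8 kcal/mol reaction energy in electronic energy between the separate, relaxed molecules of the two sides at PBE0-D3(BJ)/def2-TZVP//B3LYP-D3(BJ)/def2-SVP in the gas phase. Set against B3LYP-D3(BJ)/def2-SVP, PBE0-D3(BJ)/def2-TZVP//B3LYP-D3(BJ)/def2-SVP raises the barrier, counted from the separated molecules, by 7.1 kcal/mol, both in electronic energy in the gas phase. Outside that comparison, ωB97M-V/def2-TZVP, which benchmarks usually find more accurate, gives this step a barrier of 27.7 kcal/mol and a reaction energy of -30.6 kcal/mol on the same geometries.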